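`C[C:1]([CH:9]=[CH2:8])=[CH2:3].Fc1ccc(C[CH:6]=[O:2])cc1`

Notes to self on this step, structures up front. On the diene, the methyl group sits on C1, an inner carbon, and the methylene end C3 is joined directly to it. The other inner carbon, C9, carries a hydrogen and is joined to the second methylene end, C8. On the aldehyde, C6 is the carbonyl carbon: it bears a hydrogen, the double-bonded O2 and a methylene that links it to a para-fluorophenyl ring. The whole thing as drawn: `C[C:1]([CH:9]=[CH2:8])=[CH2:3].Fc1ccc(C[CH:6]=[O:2])cc1>>C[C:1]1=[CH:9][CH2:8][C@H:6](Cc2ccc(F)cc2)[O:2][CH2:3]1`.

As drawn, from left to right, this step is a hetero-Diels-Alder reaction of a diene with a heterodienophile.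

Reading the drawing, two bonds form: C8-C6 and C3-O2. The product is a six-membered ring running C1, C9, C8, C6, O2, C3, with the methyl group still on C1 and the fluorinated benzyl group still on C6. C9-C1 rises to a double bond. C8-C9 and C1-C3 each drop to a single bond, and so does C6-O2. At the saddle point the reacting atoms form a ring of six atoms, and the shape is endo.

The saddle point and the minima on both sides were optimised at B3LYP-D3(BJ)/def2-SVP. Every other level here is a single point on those geometries. What does each of those levels do to the barrier, and how high does this saddle point stand at each one? Here the level is B3LYP-D3(BJ)/def2-SVP in the gas phase, energies are told in electronic energy and a barrier is measured from the separated molecules, save where something else is named.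

Take the shifts in turn, starting with the smaller basis set name-wise, then the other one. Set against B3LYP-D3(BJ)/def2-SVP, M06-2X/6-311+G(d,p)//B3LYP-D3(BJ)/def2-SVP raises the barrier, counted from the separated molecules, by 5.7 kcal/mol; both barriers are in electronic energy in the gas phase. Then, for the second single point, set against B3LYP-D3(BJ)/def2-SVP, M06-2X/def2-TZVP//B3LYP-D3(BJ)/def2-SVP raises the barrier, counted from the separated molecules, by 7.6 kcal/mol; both barriers are in electronic energy in the gas phase.

Now the barriers themselves, starting from the geometry's own level. In the calculation, this saddle point carries a 17.6 kcal/mol barrier at B3LYP-D3(BJ)/def2-SVP in the gas phase, in electronic energy, above the separated molecules. The first single point comes to a 23.3 kcal/mol barrier at M06-2X/6-311+G(d,p)//B3LYP-D3(BJ)/def2-SVP in the gas phase, in electronic energy, above the separated molecules. With the second single point the computed value is a 25.2 kcal/mol barrier at M06-2X/def2-TZVP//B3LYP-D3(BJ)/def2-SVP in the gas phase, in electronic energy, above the separated molecules.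

What about the far end of the path, the ring against the two starting molecules?

The geometry's own level has a reaction energy of -29.2 kcal/mol at B3LYP-D3(BJ)/def2-SVP in the gas phase, in electronic energy, between the separate, relaxed molecules of the two sides. The first single point has a reaction energy of -30.0 kcal/mol at M06-2X/6-311+G(d,p)//B3LYP-D3(BJ)/def2-SVP in the gas phase, in electronic energy, between the separate, relaxed molecules of the two sides. The second single point has a reaction energy of -29.3 kcal/mol at M06-2X/def2-TZVP//B3LYP-D3(BJ)/def2-SVP in the gas phase, in electronic energy, between the separate, relaxed molecules of the two sides.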